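Both reactants carry the same chain. In `C[NH:5][C:7](=[O:8])[CH2:3][C:1]#N` the nitrogen N5 is bonded to the carbonyl carbon C7, C7 to the methylene carbon C3, and C3 to the cyano carbon C1. N5 also bears a methyl group and a hydrogen. In `C[N:5](O)[C:7](=[O:8])[CH2:3][C:1]#N` that hydrogen is replaced by a hydroxy group, and nothing else differs.

What must happen can be read from the products. N5-C1 forms, while C3-C1 breaks and N5-C7 breaks. One fragment holds C3, C7 and O8, the other holds N5 and C1. N5, C7, C3 and C1 make a ring of four atoms at the transition state, and O8 stays outside it. The varied group sits on N5, an atom that takes part in two of the three bonds named.

What would the hydroxy group do to the barrier? The forecaster reasoned that the lone pairs of the neighbouring oxygen would push the nitrogen lone pair up in energy, so that attack on the cyano carbon should be easier. It reasoned that the pull of the oxygen would reduce the sharing of the nitrogen lone pair with the carbonyl group, so that the amide bond should cost less to cleave. Against this, the forecaster thought that a contact of the hydroxy hydrogen with O8 could stabilise the reactant, and that this would be lost only in part. The forecaster expected the hydroxy member to have the lower barrier, by a small margin.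

For the energies, what follows is electronic energy at ωB97M-V/def2-TZVP on geometries from B3LYP-D3(BJ)/def2-SVP in the gas phase wherever nothing else is named, with each barrier counted from the minimum at the reactant end of the path. On the order of the two members, the blind forecast that the hydroxy member would have the lower barrier holds: the barrier in electronic energy above the minimum at the reactant end of the path at ωB97M-V/def2-TZVP//B3LYP-D3(BJ)/def2-SVP in the gas phase for the hydrogen member, 89.9 kcal/mol, is higher than that for the hydroxy member, 85.4 kcal/mol.

How wide is the gap? In the calculation, the barrier in electronic energy above the minimum at the reactant end of the path at ωB97M-V/def2-TZVP//B3LYP-D3(BJ)/def2-SVP in the gas phase of the hydroxy member lies 4.5 kcal/mol below that of the hydrogen member. The blind forecast of 2.0 kcal/mol for the gap by which the hydroxy member would lie below the other, both barriers taken in electronic energy above the minimum at the reactant end of the path at ωB97M-V/def2-TZVP//B3LYP-D3(BJ)/def2-SVP in the gas phase, came out 2.5 kcal/mol too small.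

Next comes the transition state itself, bond by bond. Here by bond order is meant the Wiberg bond order in the IAO basis, at B3LYP-D3(BJ)/def2-SVP. Across N5-C1, C3-C1 and N5-C7, the two members are about the same in the mean share of their change in bond order that the three forming and breaking bonds have made, the share of its change in bond order that N5-C1 has made, the share of its change in bond order that C3-C1 has made, the share of its change in bond order that N5-C7 has made and the synchronicity, all at the transition state.

Where does the step end? At the product side, the reaction energy in electronic energy between the minima at the two ends of the path at ωB97M-V/def2-TZVP//B3LYP-D3(BJ)/def2-SVP in the gas phase for the hydrogen member, 43.3 kcal/mol, is lower than that for the hydroxy member, 45.9 kcal/mol.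

The geometry's own level remains. The computed values there are a barrier for the hydrogen member of 87.6 kcal/mol in electronic energy above the minimum at the reactant end of the path at B3LYP-D3(BJ)/def2-SVP in the gas phase and a barrier for the hydroxy member of 83.7 kcal/mol in electronic energy above the minimum at the reactant end of the path at B3LYP-D3(BJ)/def2-SVP in the gas phase.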